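Bonds to make and bonds to break, named by their atom labels: you read them off `C[C:5](=[CH2:3])[CH-:1][N+:6]#[C:7]c1ccc([N+](=O)[O-])cc1>>C[C:5]1=[CH:1][N:6]=[C:7](c2ccc([N+](=O)[O-])cc2)[CH2:3]1`. As drawn, from left to right, this step is a 1,5-electrocyclisation of a C-vinyl nitrile ylide. What do you have on the left? You have a molecule whose open chain has two formal charges, plus on N6 and minus on C1. And on the right? You have a neutral five-membered ring with one nitrogen in it. Now follow the reactant's chain from C3 through C5, C1 and N6 to C7: C3 and C7 stand at its two ends, and those are the atoms that meet. What is new on the product side? C7-C3 forms, and this bond closes the ring. Is any bond gone altogether? No, the other drawn changes are changes of multiplicity. Which ones? C5-C3, double in the reactant, drops to a single bond. C1-C5, single in the reactant, rises to a double bond. C7-N6 is drawn triple in the reactant and double in the product. What sits at the reacting atoms? C3 is a methylene end with two hydrogens. C7 carries a para-nitrophenyl ring, which stands outside the new ring. C5 carries a methyl group, also outside the new ring, and C1 carries one hydrogen.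

In this class one molecule becomes another; a single level serves throughout, B3LYP-D3(BJ)/def2-SVP in the gas phase, for geometries and harmonic frequencies too; a reaction energy here is the product side's energy less the reactant side's, taken between the reactant and the product, each at its lowest located minimum; each species counts as an ideal gas at 1 atm, 298.15 K. For this step the calculation gives a reaction energy of -43.4 kcal/mol in electronic energy and of -39.2 kcal/mol in free energy: its correction is +4.2 kcal/mol. Of this correction +1.2 kcal/mol is zero-point energy and thermal enthalpy and +3.0 kcal/mol the entropy term. Whatever the class, over 14,077 computed steps in which one molecule becomes another, the largest with 26 non-hydrogen atoms, the middle one of the corrections is 0.0 kcal/mol; four in five stay between -1.7 kcal/mol and +2.8 kcal/mol; for a step whose class is not counted, that gives: the electronic reaction energy as it stands, margin 2.8 kcal/mol. Among 99 counted steps of this class the median correction is +3.4 kcal/mol; +2.6 kcal/mol to +4.0 kcal/mol holds four in five; this step's own correction lies over that range. The reaction energy in free energy of a further step of this class is estimated by its electronic reaction energy plus 3.4 kcal/mol, the margin being 0.8 kcal/mol, as far as that range reaches from the median; the two margins come from how far the corrections scatter; the error of the level itself is in neither. Worked on this step, the rule by the count of molecules keeps -43.4 kcal/mol; computed: -39.2 kcal/mol; 4.2 kcal/mol apart, outside the count's margin of 2.8 kcal/mol. Worked with the class's median, -43.4 kcal/mol plus 3.4 kcal/mol comes to -40.0 kcal/mol, 0.8 kcal/mol from the computed -39.2 kcal/mol, inside the class's margin of 0.8 kcal/mol; of the two the class's rule lands nearer; a step beyond the end of the class's range that lies nearer the median can still lie inside the class's margin, which is that range's longer side. B3LYP-D3(BJ)/def2-SVP puts this step's electronic reaction energy too high: on the same geometries ωB97M-V/def2-TZVP gives -52.3 kcal/mol.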